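`Fc1ccc([C@@H:7]2[CH2:3][CH:8]=[N:9]2)cc1`

The one position that varies in this series is the group on C7, and six groups are tried there: 4-fluorophenyl, 4-methoxyphenyl, pentafluorophenyl, 4-bromophenyl, methyl and 4-(trifluoromethyl)phenyl. The reaction is the same in all six, and the 4-fluorophenyl member may stand for the others: `Fc1ccc([C@@H:7]2[CH2:3][CH:8]=[N:9]2)cc1>>Fc1ccc(/[CH:7]=[N:9]/[CH:8]=[CH2:3])cc1`. Each reactant is a ring of four atoms, three carbons and one nitrogen, with one double bond inside the ring. Its atoms run C7, C3, C8, N9 and back to C7, and the double bond lies between C8 and N9. On opening, C3-C7 breaks, and it is the one ring bond that is lost. The other three ring bonds stay, each with a new order: C3-C8 rises to a double bond, N9-C7 rises to a double bond, and C8-N9 drops to a single bond. The product is an open chain in which N9 stands between the two double bonds, with the varied group at the C7 end.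

What differs between the members stands directly on a reacting atom. In every reactant, C7 carries the varied group and one hydrogen, and it is bonded to both C3 and N9. Five of the six groups are joined to C7 through a carbon of a benzene ring, while the methyl member, `C[C@H:7]1[CH2:3][CH:8]=[N:9]1`, has a plain alkyl carbon there. Four of the ring groups carry a single substituent, opposite the point of attachment: fluorine, the methoxy group, bromine or the trifluoromethyl group. In those four the change lies across the ring from C7. The pentafluorophenyl member, `Fc1c(F)c(F)c([C@H:7]2[CH2:3][CH:8]=[N:9]2)c(F)c1F`, has fluorine at all five free ring positions, which includes the two ring carbons next to the one bonded to C7. As drawn, then, the series falls into three groups: one alkyl member, four with a single ring substituent, and one with fluorine all around the ring.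

Two questions are open. How high is the barrier to opening for each group, and which other quantity changes from member to member along with it?

Energies are given in electronic energy at ωB97M-V/def2-TZVP//B3LYP-D3(BJ)/def2-SVP in the gas phase, unless something else is named, and a barrier is counted from the reactant at its lowest located minimum. Start with fluorine and the methoxy group on the ring: the barrier in electronic energy above the reactant at its lowest located minimum at ωB97M-V/def2-TZVP//B3LYP-D3(BJ)/def2-SVP in the gas phase for the 4-fluorophenyl member, 29.4 kcal/mol, and that for the 4-methoxyphenyl member, 28.8 kcal/mol, are about the same. Bromine and the pentafluorophenyl ring come next: the barrier in electronic energy above the reactant at its lowest located minimum at ωB97M-V/def2-TZVP//B3LYP-D3(BJ)/def2-SVP in the gas phase for the 4-bromophenyl member, 29.9 kcal/mol, is lower than that for the pentafluorophenyl member, 32.5 kcal/mol. Of the remaining two groups, the highest barrier in electronic energy above the reactant at its lowest located minimum at ωB97M-V/def2-TZVP//B3LYP-D3(BJ)/def2-SVP in the gas phase in the series is 33.9 kcal/mol, for the methyl member. The sixth group gives a barrier for the 4-(trifluoromethyl)phenyl member of 30.5 kcal/mol in electronic energy above the reactant at its lowest located minimum at ωB97M-V/def2-TZVP//B3LYP-D3(BJ)/def2-SVP in the gas phase. The calculation finds a range of 5.1 kcal/mol between the lowest and the highest value of the barrier in electronic energy above the reactant at its lowest located minimum at ωB97M-V/def2-TZVP//B3LYP-D3(BJ)/def2-SVP in the gas phase in the series.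

What does the saddle point look like along the breaking bond? The optimised structures show C3-C7 measuring 2.09 Å at the transition state of the 4-fluorophenyl member, C3-C7 measuring 2.09 Å at the transition state of the 4-methoxyphenyl member and C3-C7 measuring 2.11 Å at the transition state of the pentafluorophenyl member. The remaining three show C3-C7 measuring 2.09 Å at the transition state of the 4-bromophenyl member, C3-C7 measuring 2.11 Å at the transition state of the methyl member and C3-C7 measuring 2.10 Å at the transition state of the 4-(trifluoromethyl)phenyl member.

A measure of progress comes next, and the bond orders are of Wiberg's kind, in the IAO basis, at B3LYP-D3(BJ)/def2-SVP. How far has C3-C7 travelled at the saddle point? C3-C7 has covered 43% of the way to its product bond order at the transition state of the methyl member, and C3-C7 has covered 45% of the way to its product bond order at the transition state of the pentafluorophenyl member. As for the place on the path, the transition state is central in all six members.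

One further quantity compares the two sides of the step, taken in the same pairs as above. For the pair with fluorine and the methoxy group, the calculation reports a reaction energy for the 4-fluorophenyl member of -9.6 kcal/mol in electronic energy between the separate, relaxed molecules of the two sides at ωB97M-V/def2-TZVP//B3LYP-D3(BJ)/def2-SVP in the gas phase and a reaction energy for the 4-methoxyphenyl member of -10.2 kcal/mol in electronic energy between the separate, relaxed molecules of the two sides at ωB97M-V/def2-TZVP//B3LYP-D3(BJ)/def2-SVP in the gas phase. The next pair has a reaction energy for the pentafluorophenyl member of -5.5 kcal/mol in electronic energy between the separate, relaxed molecules of the two sides at ωB97M-V/def2-TZVP//B3LYP-D3(BJ)/def2-SVP in the gas phase and a reaction energy for the 4-bromophenyl member of -9.1 kcal/mol in electronic energy between the separate, relaxed molecules of the two sides at ωB97M-V/def2-TZVP//B3LYP-D3(BJ)/def2-SVP in the gas phase. The last two groups give a reaction energy for the methyl member of -6.3 kcal/mol in electronic energy between the separate, relaxed molecules of the two sides at ωB97M-V/def2-TZVP//B3LYP-D3(BJ)/def2-SVP in the gas phase and a reaction energy for the 4-(trifluoromethyl)phenyl member of -8.5 kcal/mol in electronic energy between the separate, relaxed molecules of the two sides at ωB97M-V/def2-TZVP//B3LYP-D3(BJ)/def2-SVP in the gas phase.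

Does the reaction energy go along with the barrier here?

Among the six members, in every pair that differs in both, the lower barrier in electronic energy above the reactant at its lowest located minimum at ωB97M-V/def2-TZVP//B3LYP-D3(BJ)/def2-SVP in the gas phase goes with the lower reaction energy between the separate, relaxed molecules of the two sides; in one further pair the barrier differs though the reaction energy does not.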